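`N#Cc1ccc(-[n:2]2[n:7][n:5][c:6](C(F)(F)F)[n:8]2)cc1>>N#Cc1ccc([N-:2][N+:8]#[C:6]C(F)(F)F)cc1.[N:7]#[N:5]`

`COC(=O)C[n:2]1[n:7][n:5][c:6](C(F)(F)F)[n:8]1>>COC(=O)C[N-:2][N+:8]#[C:6]C(F)(F)F.[N:7]#[N:5]`

One class holds both reactions shown: taken from left to right as drawn, either one is a loss of dinitrogen from a 2-substituted tetrazole to a nitrile imine.

Same in both: the left-hand side is one molecule, a five-membered tetrazole ring running N2, N7, N5, C6, N8 and back to N2, with a trifluoromethyl group on C6 and one further group on N2. The right-hand side is two molecules: dinitrogen, made of N7 and N5, and an open chain N2, N8, C6 that carries the trifluoromethyl group at its C6 end. Two bonds are gone, C6-N5 and N2-N7, and the ring is gone with them. New on the right-hand side: N7-N5 is drawn as a triple bond, and C6-N8 is drawn as a triple bond as well. The right-hand chain also has formal charges, positive on N8 and negative on N2; the tetrazole is drawn with none.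

The one group that changes from member to member is the group on N2. In the 4-cyanophenyl member, N2 carries a benzene ring through one ring carbon, and the cyano group stands para to that carbon. In the (methoxycarbonyl)methyl member, N2 carries a methylene carbon, and the methyl ester group is attached to that carbon. On the left-hand side, this group sits directly on N2, one end of the N2-N7 bond that breaks. On the right-hand side, it sits on that same atom, now the negatively charged end of the chain. The cyano group and the ester group themselves are further off, beyond the ring or the methylene carbon.

Reactants and products keep their gas-phase structures, and the solvent model is applied to these in a single-point calculation; what is compared throughout is the electronic reaction energy at B3LYP-D3(BJ)/def2-SVP; lower means more negative or less positive, and a lower member is named only where the two differ by more than 1.0 kcal/mol; right-hand side less left-hand side, taken between the separate, relaxed molecules of the two sides: that is either member's reaction energy.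

In the gas phase, 20.1 kcal/mol is computed as the reaction energy of the 4-cyanophenyl member, 23.9 kcal/mol as that of the (methoxycarbonyl)methyl member; the 4-cyanophenyl member's reaction energy is the lower of the two, by 3.8 kcal/mol.

The reaction energies in a conductor-like polarizable continuum model of toluene are 20.8 kcal/mol (the 4-cyanophenyl member) and 25.4 kcal/mol (the (methoxycarbonyl)methyl member); the two differ by 4.6 kcal/mol, with the 4-cyanophenyl member the lower.

Subtracting the 4-cyanophenyl member's reaction energy from the (methoxycarbonyl)methyl member's gives the energy of a formal exchange: the (methoxycarbonyl)methyl member's reaction forwards, the 4-cyanophenyl member's backwards.

Putting the conductor-like model of toluene in place of the gas phase shifts the 4-cyanophenyl member's reaction energy by +0.7 kcal/mol and the (methoxycarbonyl)methyl member's by +1.5 kcal/mol; the difference between the two changes by 0.8 kcal/mol, from +3.8 kcal/mol to +4.6 kcal/mol.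

For this class the count runs over 46 pairs, which draw on 46 reactions: the median sizes are 1.3 kcal/mol for the shift of a reaction energy and 0.3 kcal/mol for the change of a difference; in eight pairs out of ten the change stays at 0.8 kcal/mol or less; 29 pairs can be ranked in the gas phase, and in the conductor-like model of toluene the ranking is unchanged in 25, reversed in none and lost, as too close, in 4; that count includes this pair.

If the pair is a new one of this class, the difference in the conductor-like model of toluene can be put equal to the one in the gas phase, a rule that is off by 0.8 kcal/mol or less eight times out of ten; the ranking is kept in 25 of 29 ranked pairs; for a single reaction energy the median shift is 1.3 kcal/mol, two times the difference's 0.3 kcal/mol or more; the counts compare one setting with the other and give no verdict on the continuum model.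

This pair's own difference changes by 0.8 kcal/mol between the two settings, within the rule's 0.8 kcal/mol; in the gas phase as in the conductor-like model of toluene, the lower reaction energy belongs to the 4-cyanophenyl member.

How often such an estimate holds was counted on some computed cases of the class; for further cases it may hold less often.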